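Look first at what sits around the bonds in question. The ring in `O=[c:9]1[o:4][c:7](-c2ccc([N+](=O)[O-])s2)[n:3][s:5]1` has five atoms. C9 carries a carbonyl oxygen and stands between O4 and S5. C7 stands between O4 and N3, and it carries a thiophene ring that bears a nitro group. Now, what happens to this ring? Here is the step as drawn: `O=[N+]([O-])c1ccc(-[c:7]2[o:4][c:9](=O)[s:5][n:3]2)s1>>O=[C:9]=[O:4].O=[N+]([O-])c1ccc([C:7]#[N+:3][S-:5])s1`.

The step drawn here, read from left to right, is a loss of carbon dioxide from a 1,3,4-oxathiazol-2-one to a nitrile sulfide.

Which bonds must go? C7-O4 breaks and S5-C9 breaks. C9 departs with O4 and the carbonyl oxygen as carbon dioxide. C7, N3 and S5 remain on the thiophene as the nitrile sulfide.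

So how high should the climb be? The forecaster reasoned that the step would need vigorous heating. It thought the electron-poor nitrothienyl group on C7 would ease the barrier a little. And where should the step end? The forecaster expected two opposing terms: forming carbon dioxide should be strongly favourable, while the nitrile sulfide should be a high-energy dipole with a weak nitrogen-sulfur bond. It reasoned that the balance would leave the step mildly uphill.

Now you can turn to the calculation. The level is ωB97M-V/def2-TZVP//B3LYP-D3(BJ)/def2-SVP in the gas phase and the energies are given in electronic energy, unless something else is named; a barrier is counted from the reactant at its lowest located minimum. For this saddle point you get a 44.5 kcal/mol barrier in electronic energy above the reactant at its lowest located minimum at ωB97M-V/def2-TZVP//B3LYP-D3(BJ)/def2-SVP in the gas phase. The blind forecast of 33.0 kcal/mol for the barrier in electronic energy above the reactant at its lowest located minimum at ωB97M-V/def2-TZVP//B3LYP-D3(BJ)/def2-SVP in the gas phase came out 11.5 kcal/mol too low.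

Where does the count begin? The minimum at the reactant end of the path is a starting point of its own, and from there the calculation has a 44.5 kcal/mol barrier in electronic energy above the minimum at the reactant end of the path at ωB97M-V/def2-TZVP//B3LYP-D3(BJ)/def2-SVP in the gas phase.

Next, keep those geometries and change the level. On the geometries optimised at B3LYP-D3(BJ)/def2-SVP, the saddle point's and those of the minima on both sides, the barrier in electronic energy above the reactant at its lowest located minimum in the gas phase comes to 35.3 kcal/mol at B3LYP-D3(BJ)/def2-SVP, 41.0 kcal/mol at M06-2X/6-311+G(d,p), 44.1 kcal/mol at M06-2X/6-31G(d), 43.1 kcal/mol at M06-2X/def2-TZVP and 44.5 kcal/mol at ωB97M-V/def2-TZVP. What does each step away from the geometry's own level do? Take them one at a time. Set against B3LYP-D3(BJ)/def2-SVP, M06-2X/6-311+G(d,p)//B3LYP-D3(BJ)/def2-SVP raises the barrier, counted from the reactant at its lowest located minimum, by 5.7 kcal/mol, both in electronic energy in the gas phase. Next, set against B3LYP-D3(BJ)/def2-SVP, M06-2X/6-31G(d)//B3LYP-D3(BJ)/def2-SVP raises the barrier, counted from the reactant at its lowest located minimum, by 8.8 kcal/mol, both in electronic energy in the gas phase. Last, set against B3LYP-D3(BJ)/def2-SVP, M06-2X/def2-TZVP//B3LYP-D3(BJ)/def2-SVP raises the barrier, counted from the reactant at its lowest located minimum, by 7.8 kcal/mol, both in electronic energy in the gas phase.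

And where does the step lead? The path ends with a reaction energy of 18.9 kcal/mol in electronic energy between the minima at the two ends of the path at ωB97M-V/def2-TZVP//B3LYP-D3(BJ)/def2-SVP in the gas phase. The calculation also has a reaction energy of 7.6 kcal/mol in electronic energy between the minima at the two ends of the path at B3LYP-D3(BJ)/def2-SVP in the gas phase. The separated products come to a reaction energy of 23.1 kcal/mol in electronic energy between the separate, relaxed molecules of the two sides at ωB97M-V/def2-TZVP//B3LYP-D3(BJ)/def2-SVP in the gas phase. The blind forecast of 8.0 kcal/mol for the reaction energy in electronic energy between the separate, relaxed molecules of the two sides at ωB97M-V/def2-TZVP//B3LYP-D3(BJ)/def2-SVP in the gas phase came out 15.1 kcal/mol too low.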